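`C=CC[N+:2](=[CH2:3])[O-:5].O=C[CH:7]=[CH2:1]`

An allyl group sits on N2 and a formyl group on C7 in the reaction as drawn, `C=CC[N+:2](=[CH2:3])[O-:5].O=C[CH:7]=[CH2:1]>>C=CC[N:2]1[CH2:3][C@@H:7](C=O)[CH2:1][O:5]1`. The step drawn here, read from left to right, is a 1,3-dipolar cycloaddition of a nitrone to an alkene. The nitrone `C=CC[N+:2](=[CH2:3])[O-:5]` holds three reacting atoms in a row: C3, an unsubstituted methylene end, is double-bonded to N2, and N2 is single-bonded to O5. N2 bears the formal positive charge and O5 the formal negative charge. The third substituent on N2 is the allyl group, attached through its methylene carbon; its carbon-carbon double bond carries no label and takes no part in the step as drawn. The alkene partner is propenal, `O=C[CH:7]=[CH2:1]`. Its double bond joins C1, a terminal methylene end with two hydrogens, to C7, which bears one hydrogen and the formyl group. The carbonyl of that formyl group also takes no part in the step as drawn. Two bonds form: C3-C7 joins the methylene end of the nitrone to the formyl-bearing carbon of the alkene, and O5-C1 joins the nitrone oxygen to the terminal carbon of the alkene. C3-N2 drops to a single bond, and C7-C1 drops to a single bond. N2-O5 is drawn single on both sides of the arrow. At the saddle point the reacting atoms form a ring of five atoms, and the shape is exo, with the formyl carbonyl s-trans to the reacting C7-C1 double bond. The product `C=CC[N:2]1[CH2:3][C@@H:7](C=O)[CH2:1][O:5]1` is an isoxazolidine: it has a new ring of five atoms and no formal charges, N2 keeps the allyl group, and C7, bearing the formyl group, is a stereocentre as drawn. Barriers from the separated molecules, in electronic energy, in the gas phase, on geometries optimised at B3LYP-D3(BJ)/def2-SVP. The barrier of this step: 3.1 kcal/mol at B3LYP-D3(BJ)/def2-SVP; 7.3 kcal/mol at ωB97M-V/def2-TZVP; the move, +4.2 kcal/mol. For that change the class's median is +5.3 kcal/mol over 299 steps computed alike; eight of ten lie between +4.1 kcal/mol and +6.8 kcal/mol; this step lies inside that span. Add the class's median to a barrier at B3LYP-D3(BJ)/def2-SVP: in eight of ten or more of these steps the sum lay within 1.5 kcal/mol of the barrier at ωB97M-V/def2-TZVP; on a next step of the class allow for as much. For this step the sum is 8.4 kcal/mol and the barrier at ωB97M-V/def2-TZVP 7.3 kcal/mol: 1.1 kcal/mol apart, within the allowance.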